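`N#CCC[N+:5]([B-:7](F)(F)[CH2:8][CH:3]=[CH2:2])=[CH2:6]`

Exam question: how high is the barrier of the step below at each level of theory, when one set of geometries serves them all?

The structures as drawn give the answer its frame. B7 carries a formal negative charge and two fluorine atoms, and it is bonded to N5 and to C8, the methylene end of an allyl group whose other end is the terminal methylene C2. N5 carries a formal positive charge and a two-carbon chain ending in a cyano group, and it is double-bonded to the methylene carbon C6. The reaction is `N#CCC[N+:5]([B-:7](F)(F)[CH2:8][CH:3]=[CH2:2])=[CH2:6]>>N#CCC[N:5]([B:7](F)F)[CH2:6][CH2:2][CH:3]=[CH2:8]`.

The step drawn here, read from left to right, is a transfer of the allyl group from boron to the imine carbon within the adduct of an allylborane with an imine, over a ring of six, giving an aminoborane.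

On the drawn structures, C2-C6 forms and C8-B7 breaks. C3-C8 rises to a double bond, while C2-C3 and N5-C6 each drop to a single bond. The saddle point and the minima on both sides were optimised at B3LYP-D3(BJ)/def2-SVP, and every other level here is a single point on those geometries. At the saddle point the reacting atoms form a ring of six atoms, in a boat shape.

Two questions are open. What barrier does each level give for this saddle point, and how far does each value lie from the one at the geometry's own level?

Here the level is B3LYP-D3(BJ)/def2-SVP in the gas phase, energies are told in electronic energy and a barrier is measured from the reactant at its lowest located minimum, save where something else is named.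

The starting value is a 10.6 kcal/mol barrier in electronic energy above the reactant at its lowest located minimum at B3LYP-D3(BJ)/def2-SVP in the gas phase. The first single point brings an 11.8 kcal/mol barrier in electronic energy above the reactant at its lowest located minimum at B3LYP/6-31G(d)//B3LYP-D3(BJ)/def2-SVP in the gas phase. Next comes a 9.6 kcal/mol barrier in electronic energy above the reactant at its lowest located minimum at PBE0-D3(BJ)/def2-TZVP//B3LYP-D3(BJ)/def2-SVP in the gas phase. The calculation then gives a 14.1 kcal/mol barrier in electronic energy above the reactant at its lowest located minimum at M06-2X/6-311+G(d,p)//B3LYP-D3(BJ)/def2-SVP in the gas phase. After that stands a 13.2 kcal/mol barrier in electronic energy above the reactant at its lowest located minimum at ωB97X-D/def2-SVP//B3LYP-D3(BJ)/def2-SVP in the gas phase. The last single point brings a 14.8 kcal/mol barrier in electronic energy above the reactant at its lowest located minimum at ωB97M-V/def2-TZVP//B3LYP-D3(BJ)/def2-SVP in the gas phase.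

Now the reaction energies, with the levels in the same order. The starting value is a reaction energy that comes to -25.6 kcal/mol in electronic energy between the reactant and the product, each at its lowest located minimum at B3LYP-D3(BJ)/def2-SVP in the gas phase. The first single point brings a reaction energy that comes to -26.7 kcal/mol in electronic energy between the reactant and the product, each at its lowest located minimum at B3LYP/6-31G(d)//B3LYP-D3(BJ)/def2-SVP in the gas phase. Next comes a reaction energy that comes to -27.4 kcal/mol in electronic energy between the reactant and the product, each at its lowest located minimum at PBE0-D3(BJ)/def2-TZVP//B3LYP-D3(BJ)/def2-SVP in the gas phase. The calculation then arrives at a reaction energy that comes to -25.2 kcal/mol in electronic energy between the reactant and the product, each at its lowest located minimum at M06-2X/6-311+G(d,p)//B3LYP-D3(BJ)/def2-SVP in the gas phase. After that stands a reaction energy that comes to -28.2 kcal/mol in electronic energy between the reactant and the product, each at its lowest located minimum at ωB97X-D/def2-SVP//B3LYP-D3(BJ)/def2-SVP in the gas phase. The last single point brings a reaction energy that comes to -26.1 kcal/mol in electronic energy between the reactant and the product, each at its lowest located minimum at ωB97M-V/def2-TZVP//B3LYP-D3(BJ)/def2-SVP in the gas phase.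

That leaves the second question, with the barriers set against the geometry's own level. From B3LYP-D3(BJ)/def2-SVP to B3LYP/6-31G(d)//B3LYP-D3(BJ)/def2-SVP the barrier, counted from the reactant at its lowest located minimum, rises by 1.2 kcal/mol; both barriers are in electronic energy in the gas phase. Next, from B3LYP-D3(BJ)/def2-SVP to PBE0-D3(BJ)/def2-TZVP//B3LYP-D3(BJ)/def2-SVP the barrier, counted from the reactant at its lowest located minimum, moves by 1.0 kcal/mol: the two values count as about the same; both barriers are in electronic energy in the gas phase. Then, from B3LYP-D3(BJ)/def2-SVP to M06-2X/6-311+G(d,p)//B3LYP-D3(BJ)/def2-SVP the barrier, counted from the reactant at its lowest located minimum, rises by 3.5 kcal/mol; both barriers are in electronic energy in the gas phase. For the next single point, from B3LYP-D3(BJ)/def2-SVP to ωB97X-D/def2-SVP//B3LYP-D3(BJ)/def2-SVP the barrier, counted from the reactant at its lowest located minimum, rises by 2.6 kcal/mol; both barriers are in electronic energy in the gas phase. Finally, from B3LYP-D3(BJ)/def2-SVP to ωB97M-V/def2-TZVP//B3LYP-D3(BJ)/def2-SVP the barrier, counted from the reactant at its lowest located minimum, rises by 4.2 kcal/mol; both barriers are in electronic energy in the gas phase.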